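Which bonds change when two ketene molecules combine in `O=[C:2]=[CH:5]Cl.ClC=[C:8]=[O:9]>>O=[C:2]1[C@@H:5](Cl)/[C:8](=C/Cl)[O:9]1`, and how high is the barrier of this step?

Two bonds have to be made: C5-C8 forms and C2-O9 forms. Two others have to give up a bond order: C5-C2 drops to a single bond, and C8-O9 drops to a single bond. Nothing breaks outright, since every atom stays bonded to each neighbour it started with.

Now look at the partners. Both are the same molecule, `O=C=CCl`: a terminal oxygen, a central carbon with two double bonds, and an outer carbon that bears one hydrogen and one chlorine. Only the labels tell them apart. In `O=[C:2]=[CH:5]Cl` the reacting atoms are C2, the central carbon, and C5, the outer carbon with the chlorine. In `ClC=[C:8]=[O:9]` they are C8, the central carbon, and O9, its oxygen. So the step joins the carbon-carbon double bond of one partner to the carbon-oxygen double bond of the other.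

Two atoms stay out of the new bonds. The oxygen on C2 remains a carbonyl oxygen, and the outer carbon on C8 remains double bonded to C8 and keeps its chlorine.

Follow the atoms round the product `O=[C:2]1[O:9]/[C:8](=C\Cl)[C@@H:5]1Cl`: C2 is bonded to C5, C5 to C8, C8 to O9, and O9 back to C2. That makes a four-membered ring of three carbons and one oxygen, a small lactone with a chloromethylene group on C8. C5 now carries four different groups, hydrogen, chlorine, C2 and C8, and is a stereocentre as drawn.

That settles the structures, and the height of the barrier is the next question.

Each number in a solvent rests on single points at the gas-phase geometries, in electronic energy at B3LYP-D3(BJ)/def2-SVP, and is set against the gas phase; the barrier is counted from the complex of the two partners; up to 0.5 kcal/mol counts as about the same.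

The calculation gives this step a barrier of 15.5 kcal/mol in the gas phase.

For acetonitrile, the conductor-like model lowers the barrier by 5.7 kcal/mol; SMD lowers it by 5.7 kcal/mol.

For toluene, the conductor-like model lowers the barrier by 3.0 kcal/mol; SMD lowers it by 2.7 kcal/mol.

Of the two solvents in the conductor-like model, acetonitrile gives the lower barrier, by 2.7 kcal/mol.

By charge is meant the IAO charge.

The labelled atoms are the carbons C2 and C5 of one partner and the carbon C8 and oxygen O9 of the other, the atoms at which C5-C8 and C2-O9 form and C5-C2 and C8-O9 drop to single bonds.

Signs aside, the labelled atoms bear about as much charge at the transition state as at the reactant end of the path.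

In every 100 steps computed alike whose labelled atoms bear about as much charge, signs aside, at the transition state, acetonitrile in the conductor-like model lowers the barrier in 51, raises it in 16 and leaves it about the same in 33: this step belongs to the 51 with the lower barrier; in SMD acetonitrile lowers this step's barrier.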